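The forecaster looked at the two structures and thought at once that one of them should be a very hot reagent. The step as drawn is `[CH2:3]=[NH+:6][CH2-:9].CC(C)(C)C[C:2]#[CH:7]>>CC(C)(C)C[C:2]1=[CH:7][CH2:3][NH:6][CH2:9]1`. As drawn, from left to right, this step is a 1,3-dipolar cycloaddition of an azomethine ylide to an alkyne. Partner A is `[CH2:3]=[NH+:6][CH2-:9]`, which bears C3, N6 and C9, and partner B is `[CH:7]#[C:2]CC(C)(C)C`, which bears C2 and C7. Reading the drawing plainly, partner A has a positive nitrogen, N6, in the middle, with C3 on one side and C9 on the other, and neither carbon carries anything but hydrogen. Partner B has a triple bond between C2 and C7; C7 is the terminal carbon with its hydrogen, and C2 bears the neopentyl group. Two carbon-carbon bonds must form, C3-C7 and C9-C2, and these close a five-membered ring in which C2 and C7 stay joined by a double bond and the C3-N6 double bond has become a single bond.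

The forecaster reasoned that two bare carbon ends should leave partner A high in energy and extremely reactive. It reasoned that the frontier orbital of partner A should lie close to the empty orbital of partner B. The lone alkyl group on partner B should hold the alkyne back only modestly. The forecaster judged that such a partner should add to this alkyne with ease. The forecaster expected a strongly energy-releasing step, because two sigma bonds would replace a weak alkyne pi bond and the charge-separated pi system of the ylide. It reasoned that so much released energy should give an early transition state, with both forming bonds still long. The forecaster thought that the two forming bonds should differ. The forecaster argued that C7 should be the open end of the alkyne, where the neopentyl group would not interfere, and that C3-C7 should be the shorter bond. The forecaster argued that the branching of the neopentyl group should push C9 back from C2, and that C9-C2 should be the longer one.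

Now to the calculation. Unless something else is named, barriers are counted from the separated molecules and given in electronic energy, in the gas phase, at ωB97M-V/def2-TZVP//B3LYP-D3(BJ)/def2-SVP. For the whole step the computed result is a -85.1 kcal/mol reaction energy in electronic energy between the separate, relaxed molecules of the two sides at ωB97M-V/def2-TZVP//B3LYP-D3(BJ)/def2-SVP in the gas phase. The climb to the transition state is the next question, and the calculation has a barrier of 2.2 kcal/mol in electronic energy above the separated molecules at ωB97M-V/def2-TZVP//B3LYP-D3(BJ)/def2-SVP in the gas phase. The blind forecast of 7.0 kcal/mol for the barrier in electronic energy above the separated molecules at ωB97M-V/def2-TZVP//B3LYP-D3(BJ)/def2-SVP in the gas phase came out 4.8 kcal/mol too high.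

What does it cost to bring the two molecules into the shape they have at the top? The electronic distortion energy of partner A at B3LYP-D3(BJ)/def2-SVP in the gas phase, 4.8 kcal/mol, is smaller than that of partner B, 6.1 kcal/mol. Against these stands an electronic interaction energy of -10.3 kcal/mol between the two distorted partners at the transition state at B3LYP-D3(BJ)/def2-SVP in the gas phase. On the orbital side, the calculation places the HOMO of partner A at -4.3 eV at B3LYP-D3(BJ)/def2-SVP and the LUMO of partner B at 0.9 eV at B3LYP-D3(BJ)/def2-SVP. The gap from the HOMO of partner B to the LUMO of partner A at B3LYP-D3(BJ)/def2-SVP, 7.4 eV, is larger than the gap from the HOMO of partner A to the LUMO of partner B at B3LYP-D3(BJ)/def2-SVP, 5.3 eV.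

Now the geometry of the transition state, the structure a chemist tries to picture when drawing the arrows. The optimised structure has C3-C7 measuring 2.49 Å at the transition state. The forecast of 2.25 Å for C3-C7 came out 0.24 Å too short. At the other end of partner A the structure shows C9-C2 measuring 2.51 Å. The forecast of 2.40 Å for C9-C2 came out 0.11 Å too short, which counts as a hit. For scale, the ring has C3-C7 measuring 1.51 Å at the product end of the path and C9-C2 measuring 1.52 Å.

A second way of looking at the same point is through bond orders. The bond orders are of Wiberg's kind, in the IAO basis and the charges are IAO charges, at B3LYP-D3(BJ)/def2-SVP. The two forming bonds stand at a C3-C7 bond order of 0.22 at the transition state and a C9-C2 bond order of 0.20. The two bonds to nitrogen show a C3-N6 bond order of 1.36 and an N6-C9 bond order of 1.36. Between the alkyne carbons the structure has a C7-C2 bond order of 2.64. Along the path the bonds change in one stage, and along the path C3-C7 and C9-C2 change together. Across the gap between the partners, partner A has given up 0.12 e of charge at the transition state, and partner B has taken up 0.12 e of charge at the transition state.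

That leaves the question of how far along the path the top lies. C3-C7 has covered 20% of the way to its product bond order at the transition state, and C9-C2 has covered 19% of the way to its product bond order. The two forming bonds have made 19% of their change in bond order on average. The blind forecast that the transition state would be early holds: the transition state is early.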